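The drawing `C[C@:8]1([CH:7]=O)[CH:5]=[CH:2][CH:1]=[C:3]1c1ccccc1Cl>>C[C:8]1=[C:3](c2ccccc2Cl)[CH:1]=[CH:2][C@@H:5]1[CH:7]=O` puts a methyl group and a formyl group on one ring carbon, C8, and an ortho-chlorophenyl group on its neighbour C3. As drawn, from left to right, this step is a [1,5]-sigmatropic shift of an acyl group around a cyclopentadiene ring.

The reactant has a ring of five carbons. C8 is the ring carbon that has no double bond: its four neighbours are the methyl carbon, the formyl carbon C7, and the ring carbons C3 and C5, and it is a stereocentre as drawn. C5 is double-bonded to C2, and C1 to C3. C5, C2 and C1 each bear one hydrogen, while C3 bears the ortho-chlorophenyl group and no hydrogen.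

The formyl group is the part that travels. C7 keeps its oxygen and its hydrogen and changes the ring carbon it is attached to: C7-C8 breaks and C7-C5 forms. The group therefore lands on C5, the other ring neighbour of C8, which carries a hydrogen. In the same step, C5-C2 drops to a single bond and C1-C3 drops to a single bond, while C2-C1 rises to a double bond and C8-C3 rises to a double bond.

The product is again a cyclopentadiene. C5 now bears both the formyl group and its hydrogen and is the stereocentre as drawn, and C8, with its methyl group, is now a double-bonded ring carbon. No hydrogen changes its carbon.

On geometries from B3LYP-D3(BJ)/def2-SVP throughout: electronic energies in the gas phase, with barriers from the reactant at its lowest located minimum. +1.4 kcal/mol: by so much this step's barrier moves from M06-2X/def2-TZVP, 11.9 kcal/mol, to ωB97M-V/def2-TZVP, 13.3 kcal/mol. In its class, 136 steps computed alike, the same change comes to +1.6 kcal/mol in the median and to between +1.2 kcal/mol and +1.9 kcal/mol in eight of ten: this step lies inside that span. What to allow for on a next step of this class computed alike: 0.4 kcal/mol around the barrier at M06-2X/def2-TZVP with the class's median added, as in eight of ten or more of these steps. This step's own sum, 13.5 kcal/mol, misses its barrier at ωB97M-V/def2-TZVP by 0.2 kcal/mol: within the allowance; taken as it is, the barrier at M06-2X/def2-TZVP misses that at ωB97M-V/def2-TZVP by 1.4 kcal/mol; this step is itself among the 136 steps counted.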